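The bonds to be made and broken are read off the labels in `C[Si](C)(C)C[CH2:5][CH2:1][Se@:2](C)=[O:3]>>C[Se:2][OH:3].C[Si](C)(C)C[CH:5]=[CH2:1]`: H5-O3 forms, H5-C5 breaks and C1-Se2 breaks. The step drawn here, read from left to right, is a selenoxide syn elimination. The reactant `C[Se@:2](=[O:3])[CH2:1][CH2:5]C[Si](C)(C)C` is a single neutral molecule, an open chain with no ring in it. Se2 is drawn as a stereocentre and carries three groups: a methyl group, O3 by a double bond, and C1 of the chain. No formal charge is drawn on Se2 or on O3. C1 is a methylene carbon, bonded to Se2 and to C5, and its two hydrogens stay in place. C5 is the next methylene carbon along the chain; it bears H5, a second hydrogen that stays in place, and a further methylene group. That group joins the chain to silicon, which carries three methyl groups. Three carbons separate Se2 from silicon: C1, C5 and the unlabelled methylene carbon. None of the bonds at silicon changes. The hydrogen that O3 takes up comes from within the same molecule, and no second reactant is drawn. C1-Se2 is the one bond that links the selenium end to the chain, and with its loss the reactant comes apart into two products. In `C[Se:2][OH:3]`, H5-O3 is the new bond: O3 now bears the former H5 and a single bond to Se2, and Se2 keeps its methyl group. In `[CH2:1]=[CH:5]C[Si](C)(C)C`, C5-C1 rises to a double bond: C1 is a methylene end, and C5 bears one hydrogen and the methylene group that leads to silicon. On geometries from B3LYP-D3(BJ)/def2-SVP throughout: electronic energies in the gas phase, with barriers from the reactant at its lowest located minimum. 18.7 kcal/mol at B3LYP-D3(BJ)/def2-SVP, 21.9 kcal/mol at B3LYP-D3(BJ)/def2-TZVP: this step's barrier moves by +3.2 kcal/mol between the two. Eight of ten of the 57 steps of its class computed alike show a move between +1.7 kcal/mol and +3.2 kcal/mol, with a median of +2.6 kcal/mol: this step lies at the upper edge of that span. Add the class's median to a barrier at B3LYP-D3(BJ)/def2-SVP: in eight of ten or more of these steps the sum lay within 0.9 kcal/mol of the barrier at B3LYP-D3(BJ)/def2-TZVP; on a next step of the class allow for as much. For this step the sum is 21.3 kcal/mol and the barrier at B3LYP-D3(BJ)/def2-TZVP 21.9 kcal/mol: 0.6 kcal/mol apart, within the allowance; taken as it is, the barrier at B3LYP-D3(BJ)/def2-SVP misses that at B3LYP-D3(BJ)/def2-TZVP by 3.2 kcal/mol; this step is one of the 57 steps counted.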